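`C[C@H:8]1[CH:4]=[C:9](C=O)[CH2:2][C:6]1=[O:7]`

A methyl group and one hydrogen sit on C8, and a formyl group sits on C9, in the reaction `C[C@H:8]1[CH:4]=[C:9](C=O)[CH2:2][C:6]1=[O:7]>>C/[CH:8]=[CH:4]\[C:9](C=O)=[CH2:2].[C-:6]#[O+:7]`. As drawn, from left to right, this step is a cheletropic loss of carbon monoxide from a cyclic ketone to a diene. The reactant `C[C@H:8]1[CH:4]=[C:9](C=O)[CH2:2][C:6]1=[O:7]` is a five-membered carbocycle whose ring runs from C6 through C8, C4, C9 and C2 back to C6. C6 is the ketone carbon, double-bonded to O7, and it is the one ring atom that leaves. Its two ring neighbours are C8, a stereocentre bearing the methyl group and a hydrogen, and C2, a methylene carbon with two hydrogens. C4 and C9 share the one carbon-carbon double bond of the ring; C4 bears a hydrogen and C9 bears the formyl group, whose own carbon-oxygen bond stays off the list of changes. C8 is attached to C4 and C2 is attached to C9, so each neighbour of the ketone carbon stands next to one end of the ring double bond. Two bonds break, C8-C6 and C2-C6, and these are the two ring bonds at the ketone carbon. C6 and O7 leave as carbon monoxide, `[C-:6]#[O+:7]`, and C6-O7, drawn double in the ketone, is drawn triple there. In the same step C8-C4 rises to a double bond, C9-C2 rises to a double bond and C4-C9 drops to a single bond. In the open-chain diene `[CH2:2]=[C:9](C=O)/[CH:4]=[CH:8]\C`, C2 is a terminal methylene group, and C8 bears the methyl group and one hydrogen, with the methyl group and C9 drawn cis across the new double bond to C4. Electronic energies in the gas phase, barriers from the reactant at its lowest located minimum; both levels on geometries from B3LYP-D3(BJ)/def2-SVP. The barrier of this step: 56.3 kcal/mol at B3LYP/def2-SVP; 54.9 kcal/mol at B3LYP-D3(BJ)/def2-SVP; the move, -1.4 kcal/mol. In its class, 378 steps computed alike, the same change comes to -1.1 kcal/mol in the median and to between -1.8 kcal/mol and -0.6 kcal/mol in eight of ten: this step lies inside that span. For a next step of this class computed alike: add the class's median to the barrier at B3LYP/def2-SVP and allow for 0.7 kcal/mol: so near the sum came to the barrier at B3LYP-D3(BJ)/def2-SVP in eight of ten or more of these steps. On this step itself 56.3 kcal/mol with the median added gives 55.2 kcal/mol, 0.3 kcal/mol from the 54.9 kcal/mol at B3LYP-D3(BJ)/def2-SVP: within that allowance.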